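A: The step is drawn as `C[C:7]#[N+:3][N-:5]/[C:1](C)=[N:9]/c1cccnc1>>C[c:7]1[n:3][n:5][c:1](C)[n:9]1-c1cccnc1`. The one bond that has to be made is C7-N9, and no bond breaks. C7-N3 drops to a double bond, N5-C1 rises to a double bond and C1-N9 drops to a single bond.

B: And what does the new bond close?

A: C7 is joined to N9, so a five-membered ring closes through C7, N3, N5, C1 and N9.

As drawn, from left to right, this step is a ring closure of an N-imidoyl nitrile imine to a 4H-1,2,4-triazole.

B: How high is the barrier to that closure? And when we say "the barrier", which number do we mean? How far does it move with the kind of energy, with the level and with the medium?

A: Let us fix the convention: energies are given in electronic energy at ωB97M-V/def2-TZVP//B3LYP-D3(BJ)/def2-SVP in the gas phase, unless something else is named, and a barrier is counted from the reactant at its lowest located minimum. The ring closure then has a barrier in electronic energy above the reactant at its lowest located minimum at ωB97M-V/def2-TZVP//B3LYP-D3(BJ)/def2-SVP in the gas phase that comes to 4.2 kcal/mol.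

B: What happens once the vibrations enter?

A: Adding the zero-point term gives a barrier in electronic energy with zero-point energy above the reactant at its lowest located minimum at ωB97M-V/def2-TZVP//B3LYP-D3(BJ)/def2-SVP in the gas phase that comes to 3.6 kcal/mol. The enthalpy version of the same saddle point is a barrier in enthalpy above the reactant at its lowest located minimum at ωB97M-V/def2-TZVP//B3LYP-D3(BJ)/def2-SVP in the gas phase that comes to 3.2 kcal/mol.

B: Now the free energy, please.

A: The harmonic treatment gives a barrier in free energy (harmonic, 1 atm) above the reactant at its lowest located minimum at ωB97M-V/def2-TZVP//B3LYP-D3(BJ)/def2-SVP in the gas phase that comes to 4.6 kcal/mol. Changing the treatment of the low modes brings a barrier in free energy (low modes after Grimme, 1 atm) above the reactant at its lowest located minimum at ωB97M-V/def2-TZVP//B3LYP-D3(BJ)/def2-SVP in the gas phase that comes to 4.2 kcal/mol.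

B: Which standard state do those two use, and what is a standard state?

A: The standard state names the reference concentration or pressure to which a free energy is referred. Changing it, the harmonic route offers a barrier in free energy (harmonic, 1 M) above the reactant at its lowest located minimum at ωB97M-V/def2-TZVP//B3LYP-D3(BJ)/def2-SVP in the gas phase that comes to 4.6 kcal/mol. The route with treated low modes offers a barrier in free energy (low modes after Grimme, 1 M) above the reactant at its lowest located minimum at ωB97M-V/def2-TZVP//B3LYP-D3(BJ)/def2-SVP in the gas phase that comes to 4.2 kcal/mol.

B: What do these corrections look like at the level of the geometry itself?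

A: Take three of them in turn. Going from electronic energy to electronic energy with zero-point energy at B3LYP-D3(BJ)/def2-SVP in the gas phase moves the barrier, counted from the reactant at its lowest located minimum, by 0.6 kcal/mol, which counts as about the same. Going from electronic energy to free energy (harmonic, 1 atm) at B3LYP-D3(BJ)/def2-SVP in the gas phase moves the barrier, counted from the reactant at its lowest located minimum, by 0.4 kcal/mol, which counts as about the same. Going from electronic energy to free energy (low modes after Grimme, 1 atm) at B3LYP-D3(BJ)/def2-SVP in the gas phase moves the barrier, counted from the reactant at its lowest located minimum, by 0.0 kcal/mol, which counts as about the same.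

B: What do other functionals give on the same geometries?

A: Side by side, on the geometries optimised at B3LYP-D3(BJ)/def2-SVP, the saddle point's and those of the minima on both sides, the barrier in electronic energy above the reactant at its lowest located minimum in the gas phase comes to 5.3 kcal/mol at B3LYP-D3(BJ)/def2-SVP, 5.1 kcal/mol at PBE0-D3(BJ)/def2-TZVP, 5.3 kcal/mol at ωB97X-D/def2-TZVP and 4.2 kcal/mol at ωB97M-V/def2-TZVP.

B: And as shifts?

A: There are two to name. Set against B3LYP-D3(BJ)/def2-SVP, PBE0-D3(BJ)/def2-TZVP//B3LYP-D3(BJ)/def2-SVP moves the barrier, counted from the reactant at its lowest located minimum, by 0.2 kcal/mol, which counts as about the same, both in electronic energy in the gas phase. Set against B3LYP-D3(BJ)/def2-SVP, ωB97X-D/def2-TZVP//B3LYP-D3(BJ)/def2-SVP moves the barrier, counted from the reactant at its lowest located minimum, by 0.0 kcal/mol, which counts as about the same, both in electronic energy in the gas phase.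

B: What remains is the medium. What do the continuum models do to the barrier?

A: Two models for each of two solvents make four cases, starting with the polar-sounding name on the list of media. Going from the gas phase to a conductor-like polarizable continuum model of acetonitrile at B3LYP-D3(BJ)/def2-SVP, in electronic energy, moves the barrier, counted from the reactant at its lowest located minimum, by 0.8 kcal/mol, which counts as about the same. Going from the gas phase to the SMD (solvation model based on density) continuum model of acetonitrile at B3LYP-D3(BJ)/def2-SVP, in electronic energy, moves the barrier, counted from the reactant at its lowest located minimum, by 0.9 kcal/mol, which counts as about the same. Going from the gas phase to a conductor-like polarizable continuum model of toluene at B3LYP-D3(BJ)/def2-SVP, in electronic energy, moves the barrier, counted from the reactant at its lowest located minimum, by 0.5 kcal/mol, which counts as about the same. Going from the gas phase to the SMD (solvation model based on density) continuum model of toluene at B3LYP-D3(BJ)/def2-SVP, in electronic energy, moves the barrier, counted from the reactant at its lowest located minimum, by 0.6 kcal/mol, which counts as about the same.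

B: Where does the step lead?

A: The path has a reaction energy of -50.0 kcal/mol in electronic energy between the minima at the two ends of the path at B3LYP-D3(BJ)/def2-SVP in the gas phase. The ring closure shows a reaction energy of -57.5 kcal/mol in electronic energy between the minima at the two ends of the path at ωB97M-V/def2-TZVP//B3LYP-D3(BJ)/def2-SVP in the gas phase.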